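`[CH2:4]=[N+:5]=[N-:6].Fc1ccc(C[C:2]#[CH:3])cc1`

C4-C2 and N6-C3 are the bonds that have to be made in `[CH2:4]=[N+:5]=[N-:6].Fc1ccc(C[C:2]#[CH:3])cc1>>Fc1ccc(C[C:2]2=[CH:3][N:6]=[N:5][CH2:4]2)cc1`, and no pair of atoms joined on the left is parted on the right. As drawn, from left to right, this step is a 1,3-dipolar cycloaddition of a diazo compound to an alkyne. The diazo compound is diazomethane, a chain of three heavy atoms: C4 carries two hydrogens and is double-bonded to N5, which bears the formal positive charge, and N5 is double-bonded to N6, which bears the formal negative charge. The other molecule is a terminal alkyne. C3 carries one hydrogen, and C2 carries a methylene group that links it to a benzene ring with fluorine para to that methylene. The product is a five-membered ring of three carbons and two nitrogens, and it carries no formal charge. C4-N5 drops to a single bond. C2-C3, triple in the alkyne, is a double bond in the ring. C4 is a ring methylene carbon between N5 and C2. The benzylic methylene stands on C2, next to C4, and the hydrogen-bearing C3 is the ring carbon bonded to N6.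

The energies are electronic, in the gas phase; each reaction energy is taken between the separate, relaxed molecules of the two sides; the geometries come from B3LYP-D3(BJ)/def2-SVP and stay the same at both levels. This step's reaction energy reads -55.2 kcal/mol at B3LYP-D3(BJ)/def2-SVP and -50.3 kcal/mol at B3LYP-D3(BJ)/def2-TZVP: the reaction energy shifts by +4.9 kcal/mol. Among the 479 steps counted for this class, the same change of level shifts the reaction energy by +5.4 kcal/mol in the median, by +4.5 kcal/mol to +7.5 kcal/mol in eight of ten; this step, one of those counted, lies inside that span. With a further step of this class in hand, its reaction energy at B3LYP-D3(BJ)/def2-SVP plus 5.4 kcal/mol stands for the one at B3LYP-D3(BJ)/def2-TZVP, allowing 2.1 kcal/mol, as far as that span reaches from the median; what the margin covers is the shift's spread among the counted steps, not the error of either level. Worked on this step, -55.2 kcal/mol plus 5.4 kcal/mol makes -49.8 kcal/mol; at B3LYP-D3(BJ)/def2-TZVP the calculation gives -50.3 kcal/mol, a gap of 0.5 kcal/mol, inside the margin.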